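Which bonds have to be made and broken in `CC(C)(C)C(=O)[C@H]1C[C@H:9]2[N:5]=[N:6][C@@H:8]1[CH:7]=[N:1]2>>CC(C)(C)C(=O)[C@H]1C[CH:9]=[N:1][CH:7]=[CH:8]1.[N:6]#[N:5]`, and what does the calculation give for its barrier?

C8-N6 and N5-C9 have to break, and no bond has to be made between atoms that were apart. As drawn, from left to right, this step is a retro-Diels-Alder loss of dinitrogen from the bicyclic adduct of an azine and an alkene.

The reactant `CC(C)(C)C(=O)[C@H]1C[C@@H:9]2[N:1]=[CH:7][C@H:8]1[N:6]=[N:5]2` has three two-atom bridges strung between the bridgehead carbons C8 and C9: the pair N5 and N6, joined by a double bond; the pair C7 and N1, also joined by a double bond; and a saturated bridge of two carbons. C8 bears one hydrogen, N6, C7 and the bridge carbon that carries the tert-butyl ketone group. C9 bears one hydrogen, N5, N1 and the bridge methylene. The product `CC(C)(C)C(=O)[C@@H]1[CH:8]=[CH:7][N:1]=[CH:9]C1` is a six-membered ring containing N1: C8-C7 rises to a double bond, C9-N1 rises to a double bond, and N1-C7 drops to a single bond. N6-N5 becomes the triple bond of dinitrogen `N#N`.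

Gas phase, electronic energies, barriers from the reactant at its lowest located minimum; the geometries come from B3LYP-D3(BJ)/def2-SVP. Between B3LYP-D3(BJ)/def2-SVP and B3LYP-D3(BJ)/def2-TZVP this step's barrier moves by -1.3 kcal/mol: from 7.7 kcal/mol to 6.4 kcal/mol. Eight of ten of the 376 steps of its class computed alike show a move between -1.5 kcal/mol and -1.1 kcal/mol, with a median of -1.3 kcal/mol: this step lies inside that span. The barrier at B3LYP-D3(BJ)/def2-TZVP of a next step computed alike is estimated by its barrier at B3LYP-D3(BJ)/def2-SVP with the class's median added, give or take 0.2 kcal/mol: of the steps counted, eight of ten or more bear that out. Taken as it is, this step's barrier at B3LYP-D3(BJ)/def2-SVP misses the one at B3LYP-D3(BJ)/def2-TZVP by 1.3 kcal/mol; once the median is added the distance is 0.0 kcal/mol (the sum: 6.4 kcal/mol): within the allowance. This step is one of the 376 steps counted.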